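Which bonds have to be made and broken in `O=[C:2]=[CH:9]/[CH:1]=[C:8](/Oc1ccccc1)[CH:5]=[CH2:3]>>O=[C:2]1[CH2:3][CH:5]=[C:8](Oc2ccccc2)[CH:1]=[CH:9]1`? The step drawn here, read from left to right, is a six-electron ring closure of a dienylketene to a cyclohexa-2,4-dienone. One bond is new on the right, C2-C3, and it closes the chain into a ring. Is any bond lost outright? None is, and reactant and product are isomers. What you do have is a reshuffling of bonds along the chain: C2-C9 drops to a single bond, C1-C8 drops to a single bond and C5-C3 drops to a single bond, while C9-C1 rises to a double bond and C8-C5 rises to a double bond. What are the two molecules? On the left you see an open chain, with a ketene at one end and a methylene end at the other. On the right you see a six-membered carbon ring that holds a ketone. What sits at the two atoms of the new bond? C2 carries the oxygen and no hydrogen, on both sides of the arrow, and C3 carries two hydrogens. Inside the chain, C8 bears the phenoxy group, and C9, C1 and C5 carry one hydrogen each.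

Only the level of the energy changes: the geometries are those of B3LYP-D3(BJ)/def2-SVP; electronic energies in the gas phase are used throughout; each reaction energy is taken between the minima at the two ends of the path. This step's reaction energy is -29.2 kcal/mol at B3LYP-D3(BJ)/def2-SVP and -27.1 kcal/mol at B3LYP-D3(BJ)/def2-TZVP: a shift of +2.1 kcal/mol. Among the 67 steps counted for this class, the median shift is +2.7 kcal/mol and eight of ten fall between +2.2 kcal/mol and +3.1 kcal/mol; among those counted, this step lies under that span. For a further step in this class, its reaction energy at B3LYP-D3(BJ)/def2-SVP plus 2.7 kcal/mol stands for the one at B3LYP-D3(BJ)/def2-TZVP; the margin is 0.5 kcal/mol (how far the span above reaches from its median); the margin is on the shift between the two levels alone, not on how accurate either level is. This step by the rule: -29.2 kcal/mol plus 2.7 kcal/mol comes to -26.5 kcal/mol; at B3LYP-D3(BJ)/def2-TZVP the calculation gives -27.1 kcal/mol, a gap of 0.6 kcal/mol, outside the margin.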